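I start with what is drawn. The alkene is `C[CH:9]=[CH2:4]`: C9 carries a methyl group and one hydrogen, and C4 is the terminal methylene end. The other partner is `[H]/N=[CH:3]\[NH2:8]`. Its carbon C3 sits between two nitrogen atoms and carries H3. N8 is the amino nitrogen and carries H8. The second nitrogen is doubly bonded to C3 and takes no label.

Now the bookkeeping. C9-H3 forms. C4-H8 forms. C3-H3 breaks. N8-H8 breaks. N8-C3 rises to a double bond. C9-C4 drops to a single bond. The products are `C[CH2:9][CH3:4]` and `N=[C:3]=[NH:8]`. I count the reacting atoms: C3, H3, C9, C4, H8, N8. They close a ring of six atoms at the transition state. Both hydrogens leave one molecule and land on the other.

What would one expect from the structures alone? The forecaster reasoned that the two hydrogens differ in character. It thought that H8 on nitrogen should move like a proton onto C4. The forecaster argued that the methyl group would let C9 tolerate positive charge. H3 was expected to arrive like a hydride and quench that charge. So the forecaster pictured a single transition state with two distinguishable stages of hydrogen motion. For H3 itself, the forecaster thought that C3-H3 would begin to give way while C9-H3 was still to come. The forecaster judged that the cost of making the cumulated product should roughly cancel the gain from saturating the alkene. A transition state in the middle of the path was therefore expected. The barrier should, in the forecaster's view, exceed that of related double hydrogen transfers with a better leaving partner.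

Now I walk the path. I fix my conventions once: the level is B3LYP-D3(BJ)/def2-SVP in the gas phase and the energies are given in electronic energy, unless something else is named; a barrier is counted from the complex of the two partners. One more definition: by bond order is meant the Wiberg bond order in the IAO basis, by charge the IAO charge.

I look at the start of the stretch and ask where the two hydrogens stand. 1% into the stretch of the path in which the bonds change, the electronic energy at B3LYP-D3(BJ)/def2-SVP in the gas phase stands at 18.2 kcal/mol above the complex of the two partners; C9-H3 is 1.77 Å long (bond order 0.06), C4-H8 is 1.93 Å long (0.05), C3-H3 is 1.09 Å long (0.86), N8-H8 is 1.03 Å long (0.86).

Next I want the top. Where does each hydrogen sit between its old and its new atom there? 49% into that stretch the energy stands at 50.6 kcal/mol; C9-H3 is 1.40 Å long (bond order 0.41), C4-H8 is 1.32 Å long (0.51), C3-H3 is 1.28 Å long (0.52), N8-H8 is 1.37 Å long (0.40). I check this place against the saddle point: the transition state comes at 49% of the stretch of the path in which the bonds change. On the location, the blind forecast that the transition state would be central holds: judged by how far the bond changes have come, the transition state is central.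

How high is the climb? The path's own level gives a 50.6 kcal/mol barrier in electronic energy above the complex of the two partners at B3LYP-D3(BJ)/def2-SVP in the gas phase. The single point on the same geometry yields a 58.6 kcal/mol barrier in electronic energy above the complex of the two partners at ωB97M-V/def2-TZVP//B3LYP-D3(BJ)/def2-SVP in the gas phase. Regarding the height, the blind forecast of 38.0 kcal/mol for the barrier in electronic energy above the complex of the two partners at B3LYP-D3(BJ)/def2-SVP in the gas phase was 12.6 kcal/mol too low.

Now the two new bonds to carbon. In the calculation, along the path C4-H8 and C9-H3 change together. I also ask about H8 at the top, between N8 and C4: at the transition state, N8-H8 and C4-H8 are about equally far along.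

What about the number of stages? The blind forecast that the path would run in two stages does not hold: along the path the bonds change in one stage.

That leaves H3 and its two bonds. I place their midpoints. C3-H3 reaches half of its change at 52% of the stretch of the path in which the bonds change. C9-H3 reaches half of its change at 52% of that stretch. As for the sequence of these two, the blind forecast that C3-H3 would change before C9-H3 along the path stays open: the calculation does not settle it.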